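Which groups sit on or next to the reacting atoms? The step is drawn as `N1[C@@H:6]2[CH:2]=[CH:1][CH2:9][C@H:4]12>>N1[CH:6]=[CH:2][CH:1]=[CH:9][CH2:4]1`. A nitrogen bearing one hydrogen is bonded to both C4 and C6. C9, next to C4, is a methylene carbon holding H9, and the double bond stands between C1 and C2, with C2 next to C6. A carbon-hydrogen bond forms, a carbon-carbon bond breaks, a carbon-hydrogen bond breaks, two carbon-carbon single bonds become double bonds and a carbon-carbon double bond becomes a single bond: this pattern the step shares with the other members of its class, steps that start from one molecule, all from two public data sets, all recomputed at one level. The class takes in which changing bonds share an atom and leaves out all else in a structure; in size the members go up to 9 non-hydrogen atoms.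

What is the reactant? The molecule `[CH:1]1=[CH:2][C@H:6]2N[C@H:4]2[CH2:9]1` is bicyclic: it holds a five-membered carbon ring of C1, C2, C6, C4 and C9 and a three-membered ring of the nitrogen, C4 and C6. Beyond the ring atoms and their hydrogens it carries nothing.

Which bonds change? C6-C4 breaks and the three-membered ring opens. C9-H9 breaks and C4-H9 forms, so H9 changes carbon. C1-C2 drops to a single bond, C9-C1 rises to a double bond, and C2-C6 rises to a double bond. At the saddle point the reacting atoms form a ring of six atoms: C4, H9, C9, C1, C2 and C6.

What is new in the product? The molecule `[CH:1]1=[CH:9][CH2:4]N[CH:6]=[CH:2]1` is a single six-membered ring of five carbons and the nitrogen, with C4 now a methylene carbon bearing the former H9 and C9 a carbon with one hydrogen.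

One level throughout, B3LYP-D3(BJ)/def2-SVP, geometries and harmonic frequencies included; 298.15 K, an ideal gas at 1 atm; in this class one molecule passes through the saddle point; each barrier is taken from the minimum at the reactant end of the path. From electronic to Gibbs free energy a barrier adds three changes: zero-point energy, thermal enthalpy, and entropy times minus the temperature. In electronic energy the barrier is 52.9 kcal/mol, in free energy 48.7 kcal/mol: this step's correction comes to -4.2 kcal/mol. By itself the entropy term is -0.5 kcal/mol: on one molecule's way to the saddle point, translation and nearly all rotation stay as they were. In the 30 steps counted for this class the median correction is -4.2 kcal/mol, four in five from -5.5 kcal/mol to -2.7 kcal/mol; this step's correction lies inside that range. A margin of 1.5 kcal/mol around the electronic barrier less 4.2 kcal/mol took in at least four in five of these steps: keep it for a further step. On this step the rule predicts 48.7 kcal/mol, the calculation finds 48.7 kcal/mol, 0.0 kcal/mol away, inside the margin.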